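Start with what you can read off the drawing, and look at which groups sit on the reacting atoms: `CC(=O)/[CH:7]=[N+:3](/C)[O-:5].FC(F)(F)[N:1]=[CH2:8]>>CC(=O)[C@@H:7]1[N:3](C)[O:5][CH2:8][N:1]1C(F)(F)F`. The step drawn here, read from left to right, is a 1,3-dipolar cycloaddition of a nitrone to an imine. What sits at the ends of the nitrone? C7 carries one hydrogen and an acetyl group, whose carbonyl carbon is bonded directly to C7. Its neighbour N3 carries a methyl group and the formal positive charge, and O5, bonded to N3, carries the formal negative charge. And the imine? Its nitrogen N1 bears a trifluoromethyl group, and its carbon C8 is a methylene end with two hydrogens. Which new bonds do you have to draw? There are two: C7-N1 forms, and O5-C8 forms. What becomes of the drawn double bonds? C7-N3 drops to a single bond, and N1-C8 drops to a single bond. What stands on the right? A neutral five-membered ring, running C7, N3, O5, C8, N1, with no formal charge on N3 or O5. C7 now bears four different groups, and the product is drawn with one configuration at that carbon. Barriers are heights above the separated molecules; the level is B3LYP-D3(BJ)/def2-SVP throughout, and the kind of energy is electronic; nothing was optimised in a solvent model: the gas-phase geometries are kept, and the energy in such a model is computed on them as they are. From the gas phase to a conductor-like polarizable continuum model of toluene this step's barrier goes from 2.8 kcal/mol to 4.0 kcal/mol: a change of +1.2 kcal/mol. With 65 steps of this class counted, a median shift of +1.9 kcal/mol is found, and a span of +1.2 kcal/mol to +2.5 kcal/mol for eight of ten; this step is not one of the counted; it lies at the lower edge of that span. When a further step of the class is taken up, the estimate of the barrier in the conductor-like model of toluene is the value in the gas phase plus 1.9 kcal/mol, the margin being 0.7 kcal/mol, the span's greatest distance from the median; the margin tells how well the one medium's barrier can stand in for the other's, nothing on the continuum model's accuracy. On the present step 2.8 kcal/mol plus 1.9 kcal/mol comes out at 4.7 kcal/mol; computed in the conductor-like model of toluene, the barrier is 4.0 kcal/mol, so that 0.7 kcal/mol lies between the two, inside the margin; the barrier in the gas phase, left as it is, lies 1.2 kcal/mol from the value computed in the conductor-like model of toluene.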